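On seeing the structures, the forecaster thought of a hydrogen hopping from one carbon to its neighbour. The starting material is `C=CC#CO`, written with labels as `C=[CH:9][C:7]#[C:2]O`: a terminal vinyl group joined through C9 to C7, a triple bond between C7 and C2, and a hydroxyl group on C2. In the product `[H]/[O+]=[C-:2]\[CH:7]=[C:9]=C` the hydrogen H9 has moved. C9-H9 breaks and C7-H9 forms, and C9 ends up as the middle carbon of an allene while C2 keeps only two neighbours.

The forecaster pictured H9 bridging C9 and C7 in a tight three-membered arrangement at the top of the path. It reasoned that the vinylic hydrogen would be hard to pull off its carbon, and that the straight alkyne would have to bend considerably to accept it. The forecaster judged that the hydroxyl group and the terminal methylene would help the product but would do little for the bridged arrangement itself. The forecaster therefore expected a very high barrier, of the kind it associated with carbene-forming hydrogen shifts that get no outside help. The forecaster also assumed a steep climb in energy toward the product, so the transition state should be late in its view. From that it inferred that H9 should already sit closer to C7 than to C9. The forming bond was expected to be somewhat stretched beyond an ordinary bond from carbon to hydrogen, and the breaking one was expected to be noticeably longer still.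

Now to the optimised geometries, beginning with the bond being made. The hydrogen settles in the product with C7-H9 measuring 1.11 Å at the product end of the path, and on the way there the saddle point has C7-H9 measuring 1.25 Å at the transition state. For this new bond, the forecast of 1.26 Å for C7-H9 came out 0.01 Å too long, which counts as a hit. The bond being given up starts as C9-H9 measuring 1.10 Å at the reactant end of the path, and the calculation finds C9-H9 measuring 1.43 Å at the transition state. The forecast of 1.48 Å for C9-H9 came out 0.05 Å too long, which counts as a hit.

How far have the two bonds come at that point? A word on definitions: charges are IAO charges and bond orders are Wiberg bond orders in the IAO basis, at B3LYP-D3(BJ)/def2-SVP. The bridging hydrogen is tied to its two carbons by C7-H9 with a bond order of 0.49 at the transition state and C9-H9 with a bond order of 0.37. Counted as progress, C7-H9 has covered 55% of the way to its product bond order, and C9-H9 has covered 60% of the way to its product bond order. The carbon chain has shifted along with them, showing C2-C7 with a bond order of 1.69 and C9-C7 with a bond order of 1.50. On average the two forming and breaking bonds stand at 57% of their change in bond order. As to where the saddle point lies along the path, the blind forecast that the transition state would be late does not hold: the transition state is central.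

What remains is the height of the climb. A convention for the energies: unless something else is named, an energy here is an electronic energy at ωB97M-V/def2-TZVP on geometries from B3LYP-D3(BJ)/def2-SVP in the gas phase, and a barrier is counted from the minimum at the reactant end of the path. The two ends of the path are separated by a reaction energy of 30.1 kcal/mol in electronic energy between the minima at the two ends of the path at ωB97M-V/def2-TZVP//B3LYP-D3(BJ)/def2-SVP in the gas phase. Other functionals were tried on the same geometries, with a barrier of 75.0 kcal/mol in electronic energy above the minimum at the reactant end of the path at B3LYP-D3(BJ)/def2-SVP in the gas phase as one result. Another check returns a barrier of 79.2 kcal/mol in electronic energy above the minimum at the reactant end of the path at M06-2X/def2-TZVP//B3LYP-D3(BJ)/def2-SVP in the gas phase. The reference value for this hydrogen shift is a barrier of 77.4 kcal/mol in electronic energy above the minimum at the reactant end of the path at ωB97M-V/def2-TZVP//B3LYP-D3(BJ)/def2-SVP in the gas phase. Against that number, the blind forecast of 68.0 kcal/mol for the barrier in electronic energy above the minimum at the reactant end of the path at ωB97M-V/def2-TZVP//B3LYP-D3(BJ)/def2-SVP in the gas phase came out 9.4 kcal/mol too low.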